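`CC/[CH:9]=[N+:7](/C)[CH2-:6].c1ccc([C:1]#[CH:3])nc1`

The ring of five atoms in which the bonds change is C9, N7, C6, C1 and C3, drawn here on both sides: `CC/[CH:9]=[N+:7](/C)[CH2-:6].c1ccc([C:1]#[CH:3])nc1>>CC[C@@H:9]1[N:7](C)[CH2:6][C:1](c2ccccn2)=[CH:3]1`. As drawn, from left to right, this step is a 1,3-dipolar cycloaddition of an azomethine ylide to an alkyne.

On the left stand two molecules. The ylide `[CH2-:6]/[N+:7](C)=[CH:9]\CC` is a chain of three reacting atoms: C6 is a methylene end with a formal negative charge, N7 carries the formal positive charge and a methyl group, and C9 is double-bonded to N7. C9 also carries one hydrogen and an ethyl group. The alkyne `[CH:3]#[C:1]c1ccccn1` is a pyridine ring with an ethynyl group on the ring carbon next to the ring nitrogen. C1 is the alkyne carbon bonded to that ring, and C3 is the terminal alkyne carbon with its hydrogen. On the right stands one molecule, `CC[C@H:9]1[CH:3]=[C:1](c2ccccn2)[CH2:6][N:7]1C`, a neutral ring with both formal charges gone. Two bonds are new there. C9-C3 forms, joining the ethyl-bearing end of the ylide to the terminal alkyne carbon. C6-C1 forms, joining the methylene end to the alkyne carbon that bears the pyridine ring. C9-N7 drops to a single bond. C3-C1 drops to a double bond. C9 is a stereocentre in the product, drawn with one configuration.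

Throughout this class two molecules become one; geometries, harmonic frequencies and energies are all computed at B3LYP-D3(BJ)/def2-SVP in the gas phase; each reaction energy is the difference between the separate, relaxed molecules of the two sides: what the product side has, less what the reactant side has. The correction of this step is +5.5 kcal/mol: its reaction energy is -89.3 kcal/mol in electronic energy and -83.8 kcal/mol with zero-point energy. Every vibration keeps some energy even at absolute zero, its zero-point energy; one molecule made from two has more vibrations than the two had together. Taking every class together, over 22,029 computed steps in which two molecules become one, none larger than 28 non-hydrogen atoms, around a median of +4.5 kcal/mol, four in five of the corrections lie from +3.4 kcal/mol to +5.6 kcal/mol; so a step of no known class is estimated by its electronic reaction energy plus 4.5 kcal/mol, with 1.1 kcal/mol as the margin. That count is mostly of cycloadditions, though, and a whole class of any kind can lie outside its margin. Narrowed to this class (482 counted steps) the median correction is +4.8 kcal/mol and four in five fall between +4.2 kcal/mol and +5.8 kcal/mol; the step told here stands inside that range. The reaction energy with zero-point energy of a further step of this class is estimated by its electronic reaction energy plus 4.8 kcal/mol, the margin being 1.0 kcal/mol, as far as that range reaches from the median; what the margin covers is the correction's spread, not the error of a reaction energy. For this step the coarser estimate is -84.8 kcal/mol, the computed value -83.8 kcal/mol: 1.0 kcal/mol away, inside the coarser rule's margin of 1.1 kcal/mol. Worked with the class's median, -89.3 kcal/mol plus 4.8 kcal/mol comes to -84.5 kcal/mol, 0.7 kcal/mol from the computed -83.8 kcal/mol, inside the class's margin of 1.0 kcal/mol; of the two the class's rule lands nearer.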